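`CC[N:4]=[N+:1]=[N-:6].C/[CH:2]=[CH:3]/C>>CC[N:4]1[N:1]=[N:6][C@@H:3](C)[C@@H:2]1C`

`CC[N:4]=[N+:1]=[N-:6].CS(=O)(=O)/[CH:2]=[CH:3]/C>>CC[N:4]1[N:1]=[N:6][C@H:3](C)[C@H:2]1S(C)(=O)=O`

Each of the two reactions drawn here, read from left to right, is a 1,3-dipolar cycloaddition of an azide to an alkene.

The single change between the two structures stands on C2 of the alkene: the methyl group of the methyl member is replaced by a methylsulfonyl group in the methylsulfonyl member. The azide is the same molecule in both reactions, ethyl azide, with a chain of three nitrogen atoms. N4 carries the ethyl group, N1 is the central atom with a formal positive charge, and N6 is the terminal atom with a formal negative charge. The alkene has a carbon-carbon double bond, C2-C3, with its two substituents trans, and C3 bears a methyl group in both members. In the methylsulfonyl member, sulfur is bonded directly to C2 and carries two oxygen atoms and a methyl group. Two new bonds form in each reaction, N4-C2 and N6-C3. N4-N1 drops to a single bond, C2-C3 drops to a single bond, and no bond breaks as drawn. The changed group sits on an atom that gains a bond, next to C3, the other alkene carbon that gains one. Each product is a triazoline, a five-membered ring of N4, N1, N6, C3 and C2 with a double bond between N1 and N6. The ethyl group stays on N4, the methyl group on C3, and the varied group on C2.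

The barriers are given in electronic energy, in the gas phase; the two barriers have the same kind of zero: the separated molecules; no lower barrier is named where the two lie within 1.0 kcal/mol; the geometries come from B3LYP-D3(BJ)/def2-SVP for both levels.

The methyl member's barrier stands at 14.7 kcal/mol and the methylsulfonyl member's at 7.5 kcal/mol at B3LYP-D3(BJ)/def2-SVP, a gap of 7.2 kcal/mol with the methylsulfonyl member as the lower.

At B3LYP-D3(BJ)/def2-TZVP, the methyl member has a barrier of 18.6 kcal/mol and the methylsulfonyl member one of 15.3 kcal/mol: the methylsulfonyl member has the lower barrier, by 3.3 kcal/mol.

The barriers move by +3.9 kcal/mol for the methyl member and by +7.8 kcal/mol for the methylsulfonyl member between B3LYP-D3(BJ)/def2-SVP and B3LYP-D3(BJ)/def2-TZVP: the gap (the methylsulfonyl member's barrier less the methyl member's) goes from -7.2 kcal/mol to -3.3 kcal/mol and so moves by 3.9 kcal/mol.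

For the 490 pairs counted in this class, which 505 reactions make up, a gap moves by 0.5 kcal/mol in the median where a barrier moves by 4.1 kcal/mol (sizes alone), and by 1.0 kcal/mol or less in eight pairs of ten; of the 278 pairs whose gap is called at B3LYP-D3(BJ)/def2-SVP, the order at B3LYP-D3(BJ)/def2-TZVP is the same in 234, the reverse in none and too close to call in 44; this pair is one of those counted.

For a further pair of this class, what the gap is at B3LYP-D3(BJ)/def2-SVP serves as the estimate at B3LYP-D3(BJ)/def2-TZVP, and eight of ten stay within 1.0 kcal/mol of that; a barrier by itself moves by 4.1 kcal/mol in the median, at least twice as far as a gap (0.5 kcal/mol); these numbers leave aside how near either level comes to the truth.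

For this pair the gap's move is 3.9 kcal/mol: beyond the 1.0 kcal/mol that covers eight cases of ten; the order of the two holds, with the methylsulfonyl member the lower at B3LYP-D3(BJ)/def2-SVP as at B3LYP-D3(BJ)/def2-TZVP.

How often such an estimate holds was counted on some computed cases of the class; for further cases it may hold less often.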